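`O=[c:3]1[o:7][n:4][c:2](-[c:9]2ccc(-c3ccccc3)nc2)[o:5]1>>O=[C:3]=[O:7].c1ccc(-c2cc[c:9]([N:4]=[C:2]=[O:5])cn2)cc1`

`CC(=O)N(C)c1cc[c:9](-[c:2]2[n:4][o:7][c:3](=O)[o:5]2)cn1>>CC(=O)N(C)c1cc[c:9]([N:4]=[C:2]=[O:5])cn1.O=[C:3]=[O:7]`

One class holds both reactions shown: taken from left to right as drawn, either one is a loss of carbon dioxide from a dioxazolone to an isocyanate (the Lossen type).

The one change between the two structures: a phenyl group in the phenyl member, an acetyl(methyl)amino group in the acetyl(methyl)amino member, on the same pyridine carbon. The atom labels carry over from one drawing to the other, and the bond changes are the same, which saves me writing them twice.

Left-hand side, both members: one molecule, a pyridine ring carrying a five-membered dioxazolone ring. Going round the dioxazolone: C2 is double-bonded to N4, N4 is joined to O7, O7 to C3, C3 to O5, and O5 back to C2. C3 also bears a carbonyl oxygen, and C2 is attached to the pyridine carbon C9.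

Right-hand side, both members: two molecules. One is carbon dioxide, holding C3 and O7. The other is an isocyanate, with the chain N4, C2, O5 standing on C9.

New on the right: the C9-N4 bond. Gone from the left: C9-C2, N4-O7 and C3-O5. O7-C3 and C2-O5 each rise to a double bond.

Where the changed group stands, on both sides of each reaction: on the pyridine carbon three ring bonds from C9, next to the ring nitrogen. That puts it further off, neither on an atom whose bonds change nor next to one. The phenyl member's group is attached through a phenyl ring carbon; the acetyl(methyl)amino member's is attached through the amide nitrogen, which carries the methyl and the acetyl.

The same structures, those optimised in the gas phase, are used in both media; only the medium changes; the reaction energies stay electronic and at B3LYP-D3(BJ)/def2-SVP; either member's reaction energy is a difference between the separate, relaxed molecules of the two sides: right-hand side less left-hand side; lower means further towards the negative; at 1.0 kcal/mol or less apart, two reaction energies are too close to call.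

In the gas phase the reaction energy of the phenyl member is -41.3 kcal/mol and that of the acetyl(methyl)amino member -40.4 kcal/mol, 0.9 kcal/mol from each other: no lower member is named.

The phenyl member's reaction energy in a conductor-like polarizable continuum model of acetonitrile amounts to -40.6 kcal/mol, the acetyl(methyl)amino member's to -39.3 kcal/mol: a difference of 1.3 kcal/mol, and the phenyl member lies lower.

The difference, the acetyl(methyl)amino member's reaction energy less the phenyl member's, is itself a reaction energy: that of a formal exchange, the acetyl(methyl)amino member's reaction run forwards and the phenyl member's run backwards.

On going from the gas phase to the conductor-like model of acetonitrile the reaction energy of the phenyl member shifts by +0.7 kcal/mol, the one of the acetyl(methyl)amino member by +1.1 kcal/mol: the difference goes from +0.9 kcal/mol to +1.3 kcal/mol, a change of 0.4 kcal/mol.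

In this class, where 269 pairs of 190 reactions are counted, this change of medium shifts a reaction energy by 1.1 kcal/mol and the difference within a pair by 0.2 kcal/mol, median sizes; in eight pairs out of ten the difference changes by at most 0.5 kcal/mol; 104 pairs can be ranked in the gas phase, and in the conductor-like model of acetonitrile the ranking is unchanged in 96, reversed in none and lost, as too close, in 8; this pair is one of the pairs counted for the class.

On a further pair from this class, the difference in the conductor-like model of acetonitrile can be put equal to the one in the gas phase, a rule that is off by 0.5 kcal/mol or less eight times out of ten; of the 104 ranked pairs the ranking survives in 96; single reaction energies are shifted at least twice as much, 1.1 kcal/mol against 0.2 kcal/mol in the median; whether the continuum model is right in itself, these counts do not say.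

This pair's own difference changes by 0.4 kcal/mol between the two settings, within the rule's 0.5 kcal/mol; and a ranking is possible in the conductor-like model of acetonitrile (the phenyl member lower) but not in the gas phase.

How often such an estimate holds was counted on some computed cases of the class; for further cases it may hold less often.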